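`C[C:3](Cl)=[C:6]=O.O=[C:4]=[CH:2]Br`

Which bonds have to be made and broken between C3, C6, C2 and C4? You can read them off the drawing: `C[C:3](Cl)=[C:6]=O.O=[C:4]=[CH:2]Br>>C[C@:3]1(Cl)[C:6](=O)[C@H:2](Br)[C:4]1=O`. The step drawn here, read from left to right, is a [2+2] cycloaddition of two ketenes to a cyclobutane-1,3-dione. Take the left side molecule by molecule. What is `C[C:3](Cl)=[C:6]=O`? It is a ketene with a methyl group and a chlorine on C3, and C6 is its carbonyl carbon. And `O=[C:4]=[CH:2]Br`? It is a ketene with a bromine and a hydrogen on C2, and C4 is its carbonyl carbon. Now connect them. C3-C4 forms, joining the chlorine-bearing carbon to the carbonyl carbon of the partner. C6-C2 forms the other way round, joining a carbonyl carbon to the bromine-bearing carbon. What is gone? C3-C6 drops to a single bond, and C2-C4 drops to a single bond. What stands on the right? You get one molecule, `C[C@:3]1(Cl)[C:6](=O)[C@H:2](Br)[C:4]1=O`, with a four-membered carbon ring. What is new at C3 and C2? Each is a stereocentre, drawn with a specified configuration. Both reaction energies are differences between the separate, relaxed molecules of the two sides, product side less reactant side; geometries, harmonic frequencies and energies are all computed at B3LYP-D3(BJ)/def2-SVP in the gas phase; throughout this class two molecules become one. The correction of this step is +2.9 kcal/mol: its reaction energy is -35.5 kcal/mol in electronic energy and -32.6 kcal/mol with zero-point energy. Every vibration keeps some energy even at absolute zero, its zero-point energy; two molecules end as one, so free motion has turned into further vibrations, and the product side holds more zero-point energy. Over all 22,029 computed steps in which two molecules become one, whatever their class, none larger than 28 non-hydrogen atoms, +4.5 kcal/mol is the median correction, and from +3.4 kcal/mol to +5.6 kcal/mol lie four in five; so a step of no known class is estimated by its electronic reaction energy plus 4.5 kcal/mol, with 1.1 kcal/mol as the margin. That count is mostly of cycloadditions, though, and a whole class of any kind can lie outside its margin. In this class by itself 52 steps are counted: a median correction of +3.4 kcal/mol, with four in five from +3.2 kcal/mol to +3.7 kcal/mol; this step lies under that range. For a further step of the class: add 3.4 kcal/mol to its electronic reaction energy to obtain the one with zero-point energy; margin 0.3 kcal/mol, that range's farthest reach from its median; it is the correction's spread that the margin measures: how accurate the reaction energy is at this level is another matter. This step by the coarser rule: -31.0 kcal/mol, against -32.6 kcal/mol from the calculation, a gap of 1.6 kcal/mol, outside that rule's margin of 1.1 kcal/mol. With the class known, -35.5 kcal/mol plus 3.4 kcal/mol comes to -32.1 kcal/mol, which leaves 0.5 kcal/mol to the computed -32.6 kcal/mol, outside the class's margin of 0.3 kcal/mol; the nearer estimate is the class's.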